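Which bonds have to be made and broken in `Fc1c(F)c(F)c(-c2ccc[n:3][c:2]2[N:6]=[N+:9]=[N-:1])c(F)c1F>>Fc1c(F)c(F)c(-c2ccc[n:3]3[n:1][n:9][n:6][c:2]23)c(F)c1F`? One new bond has to be made, N3-N1, and no bond in the drawing breaks outright. The bonds C2-N6, N6-N9 and N9-N1 change their order in the same step, as they become aromatic. Now read the labels. The chain of N6, N9 and N1 stands on C2, and N3 is the ring nitrogen bonded to C2. N1 is the free end of the chain, so joining it to N3 closes a ring. How big is that ring in the product? Count N3, N1, N9, N6 and C2, and you have five atoms. The fluorinated ring on the carbon next to C2 carries none of the changing bonds.

The step drawn here, read from left to right, is an azide-tetrazole ring closure.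

The saddle point and the minima on both sides were optimised at B3LYP-D3(BJ)/def2-SVP in gas phase. Every other level you meet today is a single point on those optimised structures. So here are your questions. How high is the saddle point at the geometry's own level? What does each of the other levels give? And how far does each of them stand from the geometry's own level?

Unless something else is named, an energy here is an electronic energy at B3LYP-D3(BJ)/def2-SVP in the gas phase, and a barrier is counted from the reactant at its lowest located minimum. For the geometry's own level, the calculation gives a 20.5 kcal/mol barrier in electronic energy above the reactant at its lowest located minimum at B3LYP-D3(BJ)/def2-SVP in the gas phase. Now take the other levels by name, one after another. The basis set stays in place for the next one. There you read a 21.0 kcal/mol barrier in electronic energy above the reactant at its lowest located minimum at B3LYP/def2-SVP//B3LYP-D3(BJ)/def2-SVP in the gas phase. Now change the basis set and return to the original name. That single point comes out at a 20.5 kcal/mol barrier in electronic energy above the reactant at its lowest located minimum at B3LYP-D3(BJ)/def2-TZVP//B3LYP-D3(BJ)/def2-SVP in the gas phase. Next, a different name with the original basis set. Here you find a 20.7 kcal/mol barrier in electronic energy above the reactant at its lowest located minimum at PBE0-D3(BJ)/def2-SVP//B3LYP-D3(BJ)/def2-SVP in the gas phase. One entry remains, and it differs in both name and basis set. For that one, write down a 21.1 kcal/mol barrier in electronic energy above the reactant at its lowest located minimum at M06-2X/6-31G(d)//B3LYP-D3(BJ)/def2-SVP in the gas phase.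

And what about the two sides of the reaction? At the geometry's own level you have a reaction energy in electronic energy between the separate, relaxed molecules of the two sides at B3LYP-D3(BJ)/def2-SVP in the gas phase that comes to 1.8 kcal/mol. In the same order, the next entry is a reaction energy in electronic energy between the separate, relaxed molecules of the two sides at B3LYP/def2-SVP//B3LYP-D3(BJ)/def2-SVP in the gas phase that comes to 2.2 kcal/mol. Then comes a reaction energy in electronic energy between the separate, relaxed molecules of the two sides at B3LYP-D3(BJ)/def2-TZVP//B3LYP-D3(BJ)/def2-SVP in the gas phase that comes to 1.9 kcal/mol. After that you write a reaction energy in electronic energy between the separate, relaxed molecules of the two sides at PBE0-D3(BJ)/def2-SVP//B3LYP-D3(BJ)/def2-SVP in the gas phase that comes to -2.4 kcal/mol. The final entry is a reaction energy in electronic energy between the separate, relaxed molecules of the two sides at M06-2X/6-31G(d)//B3LYP-D3(BJ)/def2-SVP in the gas phase that comes to -4.4 kcal/mol.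

Now for the third question, so return to the barriers and keep the same order. For the entry you took up straight away, set against B3LYP-D3(BJ)/def2-SVP, B3LYP/def2-SVP//B3LYP-D3(BJ)/def2-SVP moves the barrier, counted from the reactant at its lowest located minimum, by 0.5 kcal/mol, which counts as about the same, both in electronic energy in the gas phase. Turn to the second basis set, and set against B3LYP-D3(BJ)/def2-SVP, B3LYP-D3(BJ)/def2-TZVP//B3LYP-D3(BJ)/def2-SVP moves the barrier, counted from the reactant at its lowest located minimum, by 0.0 kcal/mol, which counts as about the same, both in electronic energy in the gas phase. With the different name, set against B3LYP-D3(BJ)/def2-SVP, PBE0-D3(BJ)/def2-SVP//B3LYP-D3(BJ)/def2-SVP moves the barrier, counted from the reactant at its lowest located minimum, by 0.2 kcal/mol, which counts as about the same, both in electronic energy in the gas phase. And for the entry that differs in both name and basis set, set against B3LYP-D3(BJ)/def2-SVP, M06-2X/6-31G(d)//B3LYP-D3(BJ)/def2-SVP moves the barrier, counted from the reactant at its lowest located minimum, by 0.6 kcal/mol, which counts as about the same, both in electronic energy in the gas phase. Outside that comparison, for steps of this kind the more reliable ωB97M-V/def2-TZVP puts the reaction energy about 6 kcal/mol lower than B3LYP-D3(BJ)/def2-TZVP does, which would make it about -4 kcal/mol for this step. In electronic energy the step is therefore downhill, not uphill.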